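Take the step as drawn: `C/[CH:1]=[S+:9]/[O-:8].O=C(c1ccco1)[CH:4]=[CH2:5]>>C[C@@H:1]1[S:9][O:8][C@H:4](C(=O)c2ccco2)[CH2:5]1`. What sits on the reacting atoms? C1 carries a methyl group and one hydrogen, and it is doubly bonded to S9, which bears O8; S9 has the formal positive charge and O8 the formal negative one. In the other molecule, C5 is a terminal methylene doubly bonded to C4, and C4 carries one hydrogen and the carbonyl group that leads on to a furan ring. On the product side C1 is joined to C5 and O8 to C4, so the drawn product holds a five-membered ring of C1, C5, C4, O8 and S9. The new bonds are C1-C5 and O8-C4, and both C1-S9 and C5-C4 drop to a single bond. As drawn, from left to right, this step is a 1,3-dipolar cycloaddition of a sulfine (a thiocarbonyl oxide) to an alkene.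

What has to be known before any number for this step can be trusted? Where the geometries come from, to begin with. The saddle point and the minima on both sides were optimised at B3LYP-D3(BJ)/def2-SVP, and every other level here is a single point on those geometries. At the saddle point the reacting atoms form a ring of five atoms, and the transition state is endo, with the carbonyl group on C4 s-trans to the reacting C5-C4 double bond. Two questions remain open. How far does the barrier differ from one level to the next, and how high is it at each? Any answer needs a convention, and here it is this: unless something else is named, an energy here is an electronic energy at B3LYP-D3(BJ)/def2-SVP in the gas phase, and a barrier is counted from the separated molecules.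

The differences come ahead of the absolute values. For the first single point, set against B3LYP-D3(BJ)/def2-SVP, B3LYP/6-31G(d)//B3LYP-D3(BJ)/def2-SVP raises the barrier, counted from the separated molecules, by 9.8 kcal/mol, both in electronic energy in the gas phase. For the second single point, set against B3LYP-D3(BJ)/def2-SVP, B3LYP-D3(BJ)/def2-TZVP//B3LYP-D3(BJ)/def2-SVP raises the barrier, counted from the separated molecules, by 8.0 kcal/mol, both in electronic energy in the gas phase.

What, then, are the barriers themselves? In the calculation, the barrier in electronic energy above the separated molecules in the gas phase, always with the saddle point and the minima on both sides as optimised at B3LYP-D3(BJ)/def2-SVP, comes to 7.5 kcal/mol at B3LYP-D3(BJ)/def2-SVP, 17.3 kcal/mol at B3LYP/6-31G(d) and 15.5 kcal/mol at B3LYP-D3(BJ)/def2-TZVP.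

A careful reader also asks about the two ends of the step, the separated reactants and the product. The optimised structures have a -40.9 kcal/mol reaction energy in electronic energy between the separate, relaxed molecules of the two sides at B3LYP-D3(BJ)/def2-SVP in the gas phase. The first single point carries a -33.1 kcal/mol reaction energy in electronic energy between the separate, relaxed molecules of the two sides at B3LYP/6-31G(d)//B3LYP-D3(BJ)/def2-SVP in the gas phase. The second single point carries a -23.9 kcal/mol reaction energy in electronic energy between the separate, relaxed molecules of the two sides at B3LYP-D3(BJ)/def2-TZVP//B3LYP-D3(BJ)/def2-SVP in the gas phase.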